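`COC(=O)[C:4]1=[C:5](c2ccccn2)[N:7](C)[C:2](=[O:10])[C:3]1=[O:9]`

A: Start with the groups on the reacting atoms. N7 bears a methyl group, C5 a pyridyl ring and C4 an ester group. C2 sits between N7 and C3; both C2 and C3 are carbonyl carbons, with O10 on C2 and O9 on C3. All of this belongs to a five-membered ring.

B: And what is drawn to happen to that ring?

A: Here is the step: `COC(=O)[C:4]1=[C:5](c2ccccn2)[N:7](C)[C:2](=[O:10])[C:3]1=[O:9]>>COC(=O)[C:4](/[C:5](c1ccccn1)=[N:7]/C)=[C:3]=[O:9].[C-:2]#[O+:10]`

A: As drawn, from left to right, this step is a loss of carbon monoxide from a pyrrole-2,3-dione to an imidoylketene.

B: Which bonds are involved?

A: N7-C2 and C2-C3 break, so C2 leaves with O10 as carbon monoxide. N7-C5 rises to a double bond, C3-C4 rises to a double bond, C2-O10 rises to a triple bond, and C4-C5 drops to a single bond.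

B: What would someone expect from the structures alone?

A: The forecaster reasoned that C2-C3 was a weak bond between two carbonyl carbons. The forecaster judged N7-C2 the stronger bond because it was an amide bond. C2-C3 should break first, and N7-C2 should give way only afterwards. A path in two stages would result. The forecaster expected a late transition state because the loss of carbon monoxide should cost energy and a strong amide bond would have to break. It expected scant help from the substituents, and it guessed a figure for the barrier on those grounds.

B: Then let us walk the path. What are the conventions for the energies and the bonds?

A: Barriers are counted from the minimum at the reactant end of the path; unless something else is named they are given in electronic energy, in the gas phase, at B3LYP-D3(BJ)/def2-SVP. By bond order is meant the Wiberg bond order in the IAO basis.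

B: Where do N7-C2 and C2-C3 stand on the climb?

A: At 24% of the stretch of the path in which the bonds change the electronic energy at B3LYP-D3(BJ)/def2-SVP in the gas phase is 30.8 kcal/mol above the minimum at the reactant end of the path, with N7-C2 at 1.65 Å (bond order 0.78), C2-C3 at 1.91 Å (0.63).

B: Where does the transition state lie?

A: The transition state lies at 57% of the stretch of the path in which the bonds change. The blind forecast that the transition state would be late holds: judged by how far the bond changes have come at the transition state, 74% on average (under 40% early, over 60% late), the transition state is late; the per cent of the stretch says where it lies on the way, which is another measure.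

B: Do N7-C2 and C2-C3 change together or one after the other?

A: The blind forecast that C2-C3 would change before N7-C2 along the path stays open: the calculation does not settle it. N7-C2 is half changed at 37% of the stretch of the path in which the bonds change. C2-C3 is half changed at 40% of that stretch. For the shape of the path, the blind forecast that the path would run in two stages does not hold: the path runs in one stage.

B: And N7-C2 and C2-C3 on the far side of the saddle point?

A: At 75% of the stretch of the path in which the bonds change the electronic energy at B3LYP-D3(BJ)/def2-SVP in the gas phase is 45.3 kcal/mol above the minimum at the reactant end of the path, with N7-C2 at 2.30 Å (bond order 0.18), C2-C3 at 2.54 Å (0.09). The point at 75% of that stretch is not the path's end: its energy stands 7.5 kcal/mol above the minimum at the product end of the path. The calculation gives a reaction energy in electronic energy between the minima at the two ends of the path at B3LYP-D3(BJ)/def2-SVP in the gas phase that comes to 37.8 kcal/mol.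

B: How high is the barrier?

A: The computed energies show a barrier of 43.3 kcal/mol in electronic energy above the minimum at the reactant end of the path at ωB97M-V/def2-TZVP//B3LYP-D3(BJ)/def2-SVP in the gas phase. Beside that stands a barrier of 46.7 kcal/mol in electronic energy above the minimum at the reactant end of the path at B3LYP-D3(BJ)/def2-SVP in the gas phase. The blind forecast of 36.0 kcal/mol for the barrier in electronic energy above the minimum at the reactant end of the path at B3LYP-D3(BJ)/def2-SVP in the gas phase lies 10.7 kcal/mol under the calculated value. With the geometries unchanged, a better level, ωB97M-V/def2-TZVP, gives this step a reaction energy of +27.8 kcal/mol.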